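`C1C[N+:1]([O-:6])=[CH:4]C1.C/[CH:3]=[CH:8]/C(F)(F)F>>C[C@@H:3]1[O:6][N:1]2CCC[C@@H:4]2[C@H:8]1C(F)(F)F`

`C1C[N+:1]([O-:6])=[CH:4]C1.CO/[CH:8]=[CH:3]/C>>CO[C@H:8]1[C@@H:4]2CCC[N:1]2[O:6][C@@H:3]1C`

Read from left to right, both reactions drawn here are of one class: each is a 1,3-dipolar cycloaddition of a nitrone to an alkene.

The single change between the two structures is the group on C8: the trifluoromethyl member carries a trifluoromethyl group there, and the methoxy member a methoxy group, bound through its oxygen. The remaining atoms of the drawings are common to both. The nitrone is a five-membered ring of N1, C4 and three methylene carbons; N1 bears the formal positive charge, O6 the formal negative charge, and N1 is doubly bonded to C4. The alkene has a trans double bond between C8 and C3, with a methyl group on C3. In each reaction two bonds form, C4-C8 and O6-C3, and none breaks as drawn. C4-N1 drops to a single bond. C8-C3 drops to a single bond. The varied group is attached directly to a reacting atom: C8 is one end of the new bond C4-C8. Each product is a saturated bicycle, in which a new five-membered ring of O6, N1, C4, C8 and C3 shares the C4-N1 bond with the original ring; C3, C4 and C8 are stereocentres in the drawn products.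

No lower barrier is named where the two lie within 1.0 kcal/mol; the zero of both barriers is the separated molecules; one set of geometries, from B3LYP-D3(BJ)/def2-SVP, serves both levels; electronic energy and the gas phase apply to every barrier here.

The barriers at B3LYP-D3(BJ)/def2-SVP are 4.5 kcal/mol for the trifluoromethyl member and 14.7 kcal/mol for the methoxy member; between the two lies a gap of 10.2 kcal/mol, the trifluoromethyl member being the lower.

At B3LYP-D3(BJ)/def2-TZVP one finds a barrier of 11.4 kcal/mol for the trifluoromethyl member and of 20.3 kcal/mol for the methoxy member, a gap of 8.9 kcal/mol with the trifluoromethyl member as the lower.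

With the change of level the trifluoromethyl member's barrier moves by +6.9 kcal/mol and the methoxy member's by +5.6 kcal/mol; the gap, the methoxy member's barrier less the trifluoromethyl member's, goes from +10.2 kcal/mol to +8.9 kcal/mol: a move of 1.3 kcal/mol.

Across 348 counted pairs of 443 reactions in this class, the same change of level moves a barrier by 5.6 kcal/mol in the median and a pair's gap by 0.5 kcal/mol, sizes without sign; eight of ten gaps move by 1.0 kcal/mol or less; the order that is called at B3LYP-D3(BJ)/def2-SVP, in 252 pairs, stands at B3LYP-D3(BJ)/def2-TZVP in 223, is turned round in 2 and is too close to call in 27; the class's count takes in this pair too.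

Turning to a further pair of the class, the gap at B3LYP-D3(BJ)/def2-TZVP is estimated as the gap at B3LYP-D3(BJ)/def2-SVP, plus or minus 1.0 kcal/mol in eight cases of ten; against a gap's 0.5 kcal/mol, a barrier's own median move is 5.6 kcal/mol: twice as much or more; the 1.0 kcal/mol comes from the spread of the gaps' moves and says nothing of the error of either level.

The gap of this pair moves by 1.3 kcal/mol, which lies beyond the 1.0 kcal/mol that covers eight cases of ten; the trifluoromethyl member has the lower barrier at B3LYP-D3(BJ)/def2-SVP and at B3LYP-D3(BJ)/def2-TZVP alike: the order holds.

How often such an estimate holds was counted on some computed cases of the class; for further cases it may hold less often.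

The members are compared by their endo transition states, and the exo ones are left out. Endo and exo go by the alkene's methyl group here, and not by its trifluoromethyl or ether group.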